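`C[C:6](Cl)=[C:3]=O.CC(C)[CH:7]=[C:2]=O`

The bonds at stake are C6-C2, C3-C7, C6-C3 and C7-C2, and all four carbons carry their labels in the drawing: `C[C:6](Cl)=[C:3]=O.CC(C)[CH:7]=[C:2]=O>>CC(C)[C@@H:7]1[C:3](=O)[C@@:6](C)(Cl)[C:2]1=O`. The step drawn here, read from left to right, is a [2+2] cycloaddition of two ketenes to a cyclobutane-1,3-dione.

One partner is `C[C:6](Cl)=[C:3]=O`, a ketene with a methyl group and a chlorine on its end carbon. That end carbon is C6, double-bonded to C3, the central ketene carbon, which also carries a double-bonded oxygen. The other partner is `CC(C)[CH:7]=[C:2]=O`, also a ketene. Its end carbon, C7, holds an isopropyl group and one hydrogen, and it is double-bonded to C2, the central carbon, which carries the second oxygen. Neither partner has a ring or a formal charge as drawn.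

Two bonds form, and each one joins the two molecules. C6-C2 forms between the chlorine-bearing end carbon of one ketene and the central carbon of the other. C3-C7 forms between the remaining central carbon and the isopropyl-bearing end carbon. Each central carbon therefore pairs with the end carbon of the opposite partner. Within the partners, C6-C3 drops to a single bond and C7-C2 drops to a single bond. No atom leaves: the chlorine, the methyl group, the isopropyl group, the hydrogen and both oxygens all remain on their original carbons.

New in the product, `CC(C)[C@H:7]1[C:2](=O)[C@:6](C)(Cl)[C:3]1=O`, is a four-membered carbon ring, with C6, C3, C7 and C2 in that order around it. C3 and C2 are now ketone carbons, each bearing its oxygen and two ring bonds. C6 bears the methyl group and the chlorine, and C7 bears the isopropyl group and the hydrogen. Both C6 and C7 are drawn as stereocentres.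

Counted from the separated molecules; in this class two molecules meet at the saddle point; all at B3LYP-D3(BJ)/def2-SVP in the gas phase, the geometries and harmonic frequencies too. Added here is the change in zero-point energy, the energy that a molecule's vibrations keep even at absolute zero. 14.1 kcal/mol in electronic energy, 14.8 kcal/mol with zero-point energy: a correction of +0.7 kcal/mol. Four in five of 99 counted reactions of the class show a correction from +0.7 kcal/mol to +1.7 kcal/mol, median +1.2 kcal/mol. A margin of 0.5 kcal/mol around the electronic barrier plus 1.2 kcal/mol took in at least four in five of these reactions: keep it for a further reaction. Here: 15.3 kcal/mol by the sum, 14.8 kcal/mol by the calculation: 0.5 kcal/mol apart, inside the margin.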